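`CC(=O)O[C:3]1=[CH:4][C@H:8](C)[O:9]1`

Bonds to make, break or rewrite here: O9-C8, O9-C3, C3-C4 and C4-C8, all in `CC(=O)O[C:3]1=[CH:4][C@H:8](C)[O:9]1>>CC(=O)O[C:3](/[CH:4]=[CH:8]/C)=[O:9]`. As drawn, from left to right, this step is a four-electron ring opening of a 2H-oxete. The reactant is a four-membered ring of C3, C4, C8 and O9, with a double bond between C3 and C4. C3 carries the acetyloxy group through its oxygen, C4 has one hydrogen, and C8 is a stereocentre bearing one hydrogen and a methyl group. The product is an open-chain acid anhydride: C3 holds the acetyloxy oxygen and O9 as a carbonyl oxygen, and it is joined to C4 of an alkene whose other end, C8, has the methyl group. That alkene is trans, with C3 and the methyl group on opposite sides, and C8 is a stereocentre only in the reactant. O9-C8 breaks. O9-C3 rises to a double bond, C4-C8 rises to a double bond, and C3-C4 drops to a single bond. Every structure stays as optimised in the gas phase; a solvent model changes the energy alone; the barriers told here are electronic energies, all at B3LYP-D3(BJ)/def2-SVP; each barrier stands above the reactant at its lowest located minimum. In the gas phase this step's barrier is 19.2 kcal/mol; in a conductor-like polarizable continuum model of acetonitrile it is 17.0 kcal/mol: the change of medium shifts the barrier by -2.2 kcal/mol. With 318 steps of this class counted, a median shift of -1.7 kcal/mol is found, and a span of -2.4 kcal/mol to -0.8 kcal/mol for eight of ten; this step is one of the counted; it lies within that span. As for a further step of this class, the barrier in the gas phase less 1.7 kcal/mol serves as the estimate of the one in the conductor-like model of acetonitrile, in most cases within 0.9 kcal/mol (so far does the span reach from its median); the margin is on the shift alone, not on how true the continuum model is; at 0.9 kcal/mol the margin is over half of the median's 1.7 kcal/mol: the rule says which way the barrier shifts rather than how far. Taking this step as the case, 19.2 kcal/mol less 1.7 kcal/mol is 17.5 kcal/mol; the calculation in the conductor-like model of acetonitrile gives 17.0 kcal/mol; the two lie 0.5 kcal/mol apart, inside the margin; with nothing taken off the gap would be 2.2 kcal/mol.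

How often such an estimate holds was counted on some computed cases of the class; for further cases it may hold less often.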